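`CC(C)/[CH:7]=[S+:6]/[O-:8].Clc1ccc([C:2]#[CH:4])cc1`

The ring of atoms in which the bonds change has five atoms: C7, S6 and O8 from one reactant, C2 and C4 from the other. The whole change is written as `CC(C)/[CH:7]=[S+:6]/[O-:8].Clc1ccc([C:2]#[CH:4])cc1>>CC(C)[C@@H:7]1[S:6][O:8][CH:4]=[C:2]1c1ccc(Cl)cc1`. The reactant that supplies three of these atoms is `CC(C)/C=[S+]/[O-]`, labelled `CC(C)/[CH:7]=[S+:6]/[O-:8]`. In it, C7 carries one hydrogen and an isopropyl group and is double-bonded to S6; S6 bears a formal positive charge and is singly bonded to O8, which bears a formal negative charge. As drawn, the isopropyl group stands trans to O8 across the C7-S6 double bond. The other reactant is the terminal alkyne `C#Cc1ccc(Cl)cc1`, labelled `Clc1ccc([C:2]#[CH:4])cc1`. Here C2 is the substituted carbon, bonded to a benzene ring that carries chlorine para to it, and C4 is the carbon that bears the hydrogen. In one step, C7-C2 forms, joining the isopropyl-bearing carbon to the aryl-bearing alkyne carbon, and O8-C4 forms, joining the oxygen to the hydrogen-bearing alkyne carbon. In the same step C7-S6 drops to a single bond, and C2-C4, a triple bond as drawn, drops to a double bond. The product `CC(C)[C@@H:7]1[S:6][O:8][CH:4]=[C:2]1c1ccc(Cl)cc1` is a neutral five-membered ring holding one sulfur, one oxygen and three carbons. Read round the ring, the sequence is C7, S6, O8, C4, C2, with C2 bonded back to C7. The isopropyl group remains on C7, whose four neighbours are now hydrogen, the isopropyl group, S6 and C2, and the product is drawn with one defined configuration at this carbon. The chlorophenyl group remains on C2, the hydrogen remains on C4, and these two carbons share the double bond of the ring.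

A card of this reaction's class is counted over 49 reactions that we have computed ourselves, each with a path that joins its two ends; each is, as drawn, a 1,3-dipolar cycloaddition of a sulfine (a thiocarbonyl oxide) to an alkyne; all of them are computed here along the path that bonds the substituted carbon of the alkyne to the carbon end of the dipole, and vary in the group trans to the oxygen on the thiocarbonyl S-oxide's hydrogen-bearing carbon and in the group on the triple bond; the same holds of this reaction, which is not one of them. The level is ωB97M-V/def2-TZVP//B3LYP-D3(BJ)/def2-SVP in the gas phase, the energies are electronic, and a barrier counts from the separated molecules. The card's barriers have a median of 16.8 kcal/mol, which is the card's estimate for this reaction; eight of ten lie between 14.8 kcal/mol and 23.4 kcal/mol. Tried on its own members, each left out in turn, the median of the others misses the calculated barrier by 2.6 kcal/mol on the mean; 53% of these estimates lie within two kcal/mol. This reaction's barrier from the calculation itself is 21.2 kcal/mol. This barrier lies inside the span in which eight of ten of the card's barriers lie. The estimate missed by 4.4 kcal/mol, too low; that is larger than the card's mean error of 2.6 kcal/mol. At the saddle point, for C7-C2 eight of ten of the card's reactions have 2.29 Å to 2.43 Å; their median, the estimate, is 2.35 Å, and the calculation gives 2.38 Å, 0.03 Å from it; for O8-C4 eight of ten of the card's reactions have 1.92 Å to 2.09 Å; their median, the estimate, is 2.02 Å, and the calculation gives 1.95 Å, 0.07 Å from it. Which of the two forming bonds is the longer, the estimate has right: C7-C2. By how far its bonds have changed, this is an early transition state.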